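In `COC(=O)[C:2](C)=[N+:8]=[N-:7].C[C:1]#[C:9]C=O>>COC(=O)[C@@:2]1(C)[N:8]=[N:7][C:9](C=O)=[C:1]1C` two bonds have to be made, C2-C1 and N7-C9, and no bond is drawn as breaking. C2 is the diazo carbon; it bears a methyl group and the ester group and is doubly bound to N8, the central nitrogen, which in turn is doubly bound to the terminal nitrogen N7. N8 carries the formal positive charge and N7 the formal negative one. C1 and C9 are the two alkyne carbons: C1 bears a methyl group and C9 the aldehyde group. On the right of the arrow C2, N8, N7, C9 and C1 stand in a five-membered ring. C2 there has four single bonds, to the methyl carbon, the ester carbon, N8 and C1. C2-N8 drops to a single bond. C1-C9, a triple bond on the left, is a double bond in the ring. N8-N7 is drawn double on both sides. In the ring the two nitrogens remain neighbours, C9 with its aldehyde group is bound to N7, and C1 with its methyl group is bound to C2. The ester group takes no part in the drawn changes.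

The step drawn here, read from left to right, is a 1,3-dipolar cycloaddition of a diazo compound to an alkyne.

Unless the sentence names something else, read every energy as electronic energy at B3LYP-D3(BJ)/def2-SVP in the gas phase and every barrier as measured from the complex of the two partners. By bond order is meant the Wiberg bond order in the IAO basis, by charge the IAO charge.

Where does the transition state lie? The transition state lies at 34% of the stretch of the path in which the bonds change. There the pairs of atoms to look at are C2 with C1 and N7 with C9. 34% into the stretch of the path in which the bonds change, the electronic energy at B3LYP-D3(BJ)/def2-SVP in the gas phase stands at 21.0 kcal/mol above the complex of the two partners; C2-C1 is 2.15 Å long (bond order 0.36), N7-C9 is 2.33 Å long (0.24).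

How high is the barrier? The calculation gives a 21.0 kcal/mol barrier at B3LYP-D3(BJ)/def2-SVP in the gas phase, in electronic energy, above the complex of the two partners. Beside it stands a 21.8 kcal/mol barrier at ωB97M-V/def2-TZVP//B3LYP-D3(BJ)/def2-SVP in the gas phase, in electronic energy, above the complex of the two partners.

Is the transition state early or late? Early or late is judged here by the bond orders: on average the two forming bonds have come 29% of their way at the transition state (early under 40%, late over 60%), which makes it early; the place on the way, in per cent of the stretch, is a second measure.

Do the two new bonds change together or one after the other? Along the path C2-C1 changes before N7-C9. Along the path the bonds change in one stage.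

Where on the path does each new bond reach the midpoint of its change? C2-C1 has made half of its change by 43% of the stretch of the path in which the bonds change, and N7-C9 has made half of its change by 61% of that stretch.

Next, the atoms to look at are again C2 and C1, N7 and C9. 76% into the stretch of the path in which the bonds change, the electronic energy at B3LYP-D3(BJ)/def2-SVP in the gas phase stands at 3.4 kcal/mol below the complex of the two partners; C2-C1 is 1.62 Å long (bond order 0.89), N7-C9 is 1.89 Å long (0.71). At 76% of that stretch the path is not yet at its end: the energy there lies 32.1 kcal/mol above the minimum at the product end of the path. The step has a reaction energy of -35.5 kcal/mol at B3LYP-D3(BJ)/def2-SVP in the gas phase, in electronic energy, between the minima at the two ends of the path.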